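Note to self on this one. Bonds to account for in `COCc1ccc([C:7]2=[CH:8][C:2](=[O:5])[C:3](=[O:4])[O:10]2)cc1>>COCc1ccc([C:7]([CH:8]=[C:2]=[O:5])=[O:10])cc1.[C-:3]#[O+:4]`: O10-C3 and C3-C2 have to break, and no bond is drawn as forming. The reactant `COCc1ccc([C:7]2=[CH:8][C:2](=[O:5])[C:3](=[O:4])[O:10]2)cc1` holds a ring of five atoms: C7, C8, C2, C3 and O10. C8-C7 is drawn double, C2 carries O5 as a carbonyl, C3 carries O4 as another carbonyl, and C7 carries the benzene ring with the methoxymethyl group at its para position. C3 is bonded to O10, C2 and O4 and to nothing else, so cutting O10-C3 and C3-C2 sets C3 and O4 free as `[C-:3]#[O+:4]`, with a formal negative charge on C3 and a formal positive one on O4. The ring is gone in what remains, `COCc1ccc([C:7](=[O:10])[CH:8]=[C:2]=[O:5])cc1`. There O10 is a carbonyl oxygen on C7: O10-C7 gains double-bond character, C8-C7 drops to a single bond, and C2-C8 rises to a double bond; in the piece set free, C3-O4 rises to a triple bond. C2 and O5 are drawn doubly bonded on both sides, and the benzene ring with its methoxymethyl group is drawn alike on both sides.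

The step drawn here, read from left to right, is a loss of carbon monoxide from a furan-2,3-dione to an alpha-oxoketene.

Conventions for what comes: unless something else is named, an energy here is an electronic energy at B3LYP-D3(BJ)/def2-SVP in the gas phase, and a barrier is counted from the minimum at the reactant end of the path. The bond orders are of Wiberg's kind, in the IAO basis.

Now along the path. The two cuts at C3 are the thing to watch. Where does the transition state lie? The transition state comes at 49% of the stretch of the path in which the bonds change. The atoms to look at there are C3, O10 and C2: 49% into the stretch of the path in which the bonds change, the electronic energy at B3LYP-D3(BJ)/def2-SVP in the gas phase stands at 28.7 kcal/mol above the minimum at the reactant end of the path; O10-C3 is 2.07 Å long (bond order 0.25), C3-C2 is 2.09 Å long (0.35). The climb comes out as a barrier of 28.7 kcal/mol in electronic energy above the minimum at the reactant end of the path at B3LYP-D3(BJ)/def2-SVP in the gas phase. Beside it stands a barrier of 28.4 kcal/mol in electronic energy above the minimum at the reactant end of the path at ωB97M-V/def2-TZVP//B3LYP-D3(BJ)/def2-SVP in the gas phase.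

Which of O10-C3 and C3-C2 has moved further by that point? At the transition state, C3-C2 is less advanced than O10-C3. And how far have the two of them come on the scale of bond order? The two breaking bonds have made 68% of their change in bond order at the transition state, on average: by that measure (under 40% early, over 60% late) it is late; where it lies on the way, in per cent of the stretch, is another measure. Do O10-C3 and C3-C2 change together or one after the other? Along the path O10-C3 changes before C3-C2, and along the path the bonds change in one stage.

Next C3 again, with O10 and C2 as its neighbours: 75% into the stretch of the path in which the bonds change, the electronic energy at B3LYP-D3(BJ)/def2-SVP in the gas phase stands at 26.2 kcal/mol above the minimum at the reactant end of the path; O10-C3 is 2.30 Å long (bond order 0.12), C3-C2 is 2.43 Å long (0.12). The point at 75% of that stretch is not the path's end: its energy stands 6.7 kcal/mol above the minimum at the product end of the path. For the whole step the calculation gives a reaction energy of 19.5 kcal/mol in electronic energy between the minima at the two ends of the path at B3LYP-D3(BJ)/def2-SVP in the gas phase.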